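Notes to self on one step, so I can find the logic again later. The reaction as drawn: `COC(=O)[c:3]1nc[cH:6][n:1][n:2]1.Br[C:9]#[CH:4]>>COC(=O)[c:3]1nc[cH:6][c:9](Br)[cH:4]1.[N:1]#[N:2]`. The ring of `COC(=O)[c:3]1nc[cH:6][n:1][n:2]1` has six atoms, three of them nitrogen. The ester group sits on C3, and C3 is bonded to N2 and to the unlabelled ring nitrogen. C6 carries a hydrogen and is bonded to N1. In `[CH:4]#[C:9]Br`, bromine sits on C9 and hydrogen on C4. The drawing pairs C3 with C4 and C6 with C9, so C3-C4 and C6-C9 are the two bonds that form. C3-N2 and N1-C6 are the two bonds that break, and the two nitrogen atoms leave the ring as `N#N`. The unlabelled nitrogen stays in the new ring, and bromine ends up on the carbon between C4 and C6.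

As drawn, from left to right, this step is a Diels-Alder reaction of a triazine or pyridazine with an alkyne in which dinitrogen leaves in the same kinetic step.

From the saddle point the path followed at this level leads down to the aromatic ring and dinitrogen and passes the bicyclic adduct's geometry without stopping at a minimum.

Now the open questions. How high is the saddle point of this step? What number does it carry as the kind of energy changes? And what happens to that number when the zero of the count moves? It is one saddle point throughout, and only the bookkeeping differs.

As a baseline, energies are given in electronic energy at ωB97M-V/def2-TZVP//B3LYP-D3(BJ)/def2-SVP in the gas phase, unless something else is named, and a barrier is counted from the separated molecules. On that convention the step has a 21.9 kcal/mol barrier in electronic energy above the separated molecules at ωB97M-V/def2-TZVP//B3LYP-D3(BJ)/def2-SVP in the gas phase.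

Now I go through the kinds of energy in sequence. The next entry is a 22.5 kcal/mol barrier in electronic energy with zero-point energy above the separated molecules at ωB97M-V/def2-TZVP//B3LYP-D3(BJ)/def2-SVP in the gas phase. Then comes a 21.8 kcal/mol barrier in enthalpy above the separated molecules at ωB97M-V/def2-TZVP//B3LYP-D3(BJ)/def2-SVP in the gas phase. After that the calculation places a 34.3 kcal/mol barrier in free energy (harmonic, 1 atm) above the separated molecules at ωB97M-V/def2-TZVP//B3LYP-D3(BJ)/def2-SVP in the gas phase.

A note on the soft vibrations: the treatment after Grimme places each vibration's entropy between that of a harmonic oscillator and that of a free rotor, closer to the rotor the softer the vibration, while zero-point energy and enthalpy stay harmonic. With that treatment the step has a 34.6 kcal/mol barrier in free energy (low modes after Grimme, 1 atm) above the separated molecules at ωB97M-V/def2-TZVP//B3LYP-D3(BJ)/def2-SVP in the gas phase.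

The standard state is the remaining switch, and I take the harmonic case to begin with. Here the step has a 32.4 kcal/mol barrier in free energy (harmonic, 1 M) above the separated molecules at ωB97M-V/def2-TZVP//B3LYP-D3(BJ)/def2-SVP in the gas phase. Its partner entry is a 32.7 kcal/mol barrier in free energy (low modes after Grimme, 1 M) above the separated molecules at ωB97M-V/def2-TZVP//B3LYP-D3(BJ)/def2-SVP in the gas phase.

Next, the zero. Everything so far starts from the two molecules apart. The two partners also form a complex, the minimum at the reactant end of the path, and that gives a second place to count from. From there the step has a 27.0 kcal/mol barrier in electronic energy above the complex of the two partners at ωB97M-V/def2-TZVP//B3LYP-D3(BJ)/def2-SVP in the gas phase. The same saddle point and the same complex also give a 29.6 kcal/mol barrier in free energy (harmonic, 1 M) above the complex of the two partners at ωB97M-V/def2-TZVP//B3LYP-D3(BJ)/def2-SVP in the gas phase.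

Where does the path end? It ends at `COC(=O)c1cc(Br)ccn1` and `N#N`.

The step has a -109.9 kcal/mol reaction energy in electronic energy between the minima at the two ends of the path at ωB97M-V/def2-TZVP//B3LYP-D3(BJ)/def2-SVP in the gas phase.

It has a -107.2 kcal/mol reaction energy in electronic energy between the minima at the two ends of the path at B3LYP-D3(BJ)/def2-SVP in the gas phase.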